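The question is what each side of `Fc1ccc([C:8]([CH:6]=[CH2:1])=[CH2:3])cc1.C[C:4]#[C:5]C#N>>C[C:4]1=[C:5](C#N)[CH2:1][CH:6]=[C:8](c2ccc(F)cc2)[CH2:3]1` holds, which bonds are new on the product side, and between which labelled atoms.

On the left, a para-fluorophenyl group sits on C8, a methyl group on C4 and a cyano group on C5, while C1 and C3 are methylene ends, and C6, bonded to C8, carries one hydrogen.

As drawn, from left to right, this step is a Diels-Alder reaction with an alkyne as the dienophile.

The left side holds two molecules. The diene `[CH2:1]=[CH:6][C:8](=[CH2:3])c1ccc(F)cc1` is an open chain of four carbons, with the double bonds C1-C6 and C8-C3 joined through the single bond C6-C8, and its aryl group stands on an inner carbon of that chain. The alkyne `C[C:4]#[C:5]C#N` has its carbon-carbon triple bond between C4 and C5, and its cyano group holds a second triple bond, between carbon and nitrogen. The right side holds one molecule, `CC1=C(C#N)CC=C(c2ccc(F)cc2)C1`, with a six-membered carbon ring.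

Two bonds form: C1-C5 and C3-C4. No bond breaks as drawn. C1-C6 drops to a single bond, and C8-C3 drops to a single bond. C6-C8 rises to a double bond. C5-C4, triple on the left, is a double bond on the right. In the ring, C3 is the methylene carbon between C4 and C8, and C1 is the methylene carbon between C5 and C6.

Both levels are run on one set of geometries, from B3LYP-D3(BJ)/def2-SVP; all energies are electronic energies in the gas phase; each reaction energy is taken between the separate, relaxed molecules of the two sides.

For this step the calculation gives a reaction energy of -57.7 kcal/mol at B3LYP/def2-SVP and of -65.1 kcal/mol at B3LYP-D3(BJ)/def2-SVP: the reaction energy shifts by -7.4 kcal/mol.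

In this class, with 393 steps counted, the shift has its median at -9.3 kcal/mol; -11.8 kcal/mol to -7.0 kcal/mol holds eight of ten; this step, one of those counted, lies inside that span.

With a further step of this class in hand, take 9.3 kcal/mol off the value at B3LYP/def2-SVP, and the result estimates that step's reaction energy at B3LYP-D3(BJ)/def2-SVP, allowing 2.5 kcal/mol (how far that span reaches from its median); what the margin covers is the shift's spread among the counted steps, not the error of either level.

On this step: -57.7 kcal/mol less 9.3 kcal/mol gives -67.0 kcal/mol, where B3LYP-D3(BJ)/def2-SVP gives -65.1 kcal/mol, 1.9 kcal/mol away, inside the margin; without the median shift the two values lie 7.4 kcal/mol apart.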